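`C[C:6]#[N+:1][CH-:10][C:7](C1CC1)=[C:2](C)[CH3:3]`

At the reactant end of the path the atoms stand as drawn. C6 is the nitrile carbon: it carries a methyl group and is triply bonded to N1, which bears the formal positive charge. N1 is joined to C10, which has one hydrogen and bears the formal negative charge. C10 is joined to C7, and C7 carries a cyclopropyl ring and is double bonded to C2. C2 carries two methyl groups; one of them is C3, and H3 is one of its hydrogens. The step as drawn is `C[C:6]#[N+:1][CH-:10][C:7](C1CC1)=[C:2](C)[CH3:3]>>C/[CH:6]=[N:1]/[CH:10]=[C:7](/C1CC1)[C:2](C)=[CH2:3]`.

As drawn, from left to right, this step is a [1,6] shift of hydrogen from a methyl group, cis to the dipole on the far carbon of the vinyl group, to the nitrile carbon of a C-vinyl nitrile ylide, giving a 2-azatriene.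

The chain C3, C2, C7, C10, N1, C6 counts six atoms, and H3 passes from one end of it to the other. H3-C3 breaks and H3-C6 forms. On the product side C6 carries the former H3 and its methyl group and is double bonded to N1, and C3 is a methylene end. In the drawn product C3-C2 rises to a double bond, C7-C10 rises to a double bond, and C2-C7 drops to a single bond. The cyclopropyl ring on C7 has three ring atoms on both sides of the reaction.

The two bonds to watch along the path are H3-C3 and H3-C6. For every energy below, unless something else is named, an energy here is an electronic energy at B3LYP-D3(BJ)/def2-SVP in the gas phase and a barrier is counted from the minimum at the reactant end of the path. For the bonds, by bond order is meant the Wiberg bond order in the IAO basis, by charge the IAO charge. Where do H3, C3 and C6 stand near the start of the stretch? In the calculation, at 5% of the stretch of the path in which the bonds change, the electronic energy at B3LYP-D3(BJ)/def2-SVP in the gas phase is 4.5 kcal/mol above the minimum at the reactant end of the path, with H3-C6 at 2.07 Å (bond order 0.06), H3-C3 at 1.12 Å (0.89).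

The path runs in one stage. Where does the transition state lie? In the calculation, the transition state is reached at 56% of the stretch of the path in which the bonds change.

How high is the climb to that saddle point? The calculation gives a barrier that comes to 9.8 kcal/mol in electronic energy above the minimum at the reactant end of the path at B3LYP-D3(BJ)/def2-SVP in the gas phase. Beside it stands a barrier that comes to 13.6 kcal/mol in electronic energy above the minimum at the reactant end of the path at ωB97M-V/def2-TZVP//B3LYP-D3(BJ)/def2-SVP in the gas phase.

How far have the two changing bonds moved at that saddle point? Computed from the bond orders, at the transition state the two forming and breaking bonds stand, on average, at 40% of their change in bond order; under 40% counts as early and over 60% as late, so it is central; the per cent of the stretch measures something else, the place on the way.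

What do H3-C6 and H3-C3 show on the product side of the transition state? On this stretch, at 75% of the stretch of the path in which the bonds change, the electronic energy at B3LYP-D3(BJ)/def2-SVP in the gas phase is 0.0 kcal/mol above the minimum at the reactant end of the path, with H3-C6 at 1.14 Å (bond order 0.78), H3-C3 at 1.69 Å (0.14). From the point at 75% of that stretch the energy has 20.2 kcal/mol yet to fall to the minimum at the product end of the path. The step as a whole has a reaction energy of -20.2 kcal/mol in electronic energy between the minima at the two ends of the path at B3LYP-D3(BJ)/def2-SVP in the gas phase.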